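`O=[C:2]=[CH2:3].C[C:1](Cl)=[C:4]=O`

Which bonds have to be made and which broken, among the labelled atoms C1 to C4, in `O=[C:2]=[CH2:3].C[C:1](Cl)=[C:4]=O>>C[C@:1]1(Cl)[C:2](=O)[CH2:3][C:4]1=O`? The step drawn here, read from left to right, is a [2+2] cycloaddition of two ketenes to a cyclobutane-1,3-dione.

Two new carbon-carbon bonds form, C3-C4 and C2-C1, and each of them joins an atom of one ketene to an atom of the other. No bond breaks outright. C3-C2 drops to a single bond. C1-C4 drops to a single bond.

What are the two molecules? The smaller one, `[CH2:3]=[C:2]=O`, is the unsubstituted ketene: C2 carries the oxygen by a double bond, and C3 is a methylene end with two hydrogens. The other, `C[C:1](Cl)=[C:4]=O`, is a ketene as well. Here C4 carries the oxygen by a double bond, and the end carbon C1 carries a methyl group and a chlorine atom.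

Which atom meets which? The methylene end C3 of one molecule meets the carbonyl carbon C4 of the other, and the substituted end C1 meets the carbonyl carbon C2. Each new bond thus links an end carbon to a carbonyl carbon. The two carbonyl carbons stay unbonded to each other, and so do the two end carbons.

What is new in the product? In `C[C:1]1(Cl)[C:2](=O)[CH2:3][C:4]1=O`, the four atoms form a four-membered ring, with C1 and C3 facing each other across it. C1 now bears the methyl group, the chlorine atom and both ring bonds, C3 is a ring methylene, and C2 and C4 are ring ketone carbons.

Gas phase, electronic energies, barriers from the separated molecules; the geometries come from B3LYP-D3(BJ)/def2-SVP. This step's barrier is 13.6 kcal/mol at B3LYP/def2-SVP and 8.0 kcal/mol at B3LYP-D3(BJ)/def2-SVP: it moves by -5.6 kcal/mol. For that change the class's median is -6.1 kcal/mol over 99 steps computed alike; eight of ten lie between -8.0 kcal/mol and -4.8 kcal/mol; this step lies inside that span. In eight of ten or more of these steps the class's median, added to the barrier at B3LYP/def2-SVP, gave the barrier at B3LYP-D3(BJ)/def2-SVP to within 1.9 kcal/mol: on a next step of the class computed alike allow for that much. For this step the sum is 7.5 kcal/mol and the barrier at B3LYP-D3(BJ)/def2-SVP 8.0 kcal/mol: 0.5 kcal/mol apart, within the allowance.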